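As drawn, `CC[C@:8](CC(F)(F)F)([CH2:1]C)[S@@:3](C)=[O:6]>>CC/[C:8](CC(F)(F)F)=[CH:1]/C.C[S:3][OH:6]` has a methylsulfinyl group and three carbon groups on C8. As drawn, from left to right, this step is a sulfoxide syn elimination. The reactant `CCC(CC)(CC(F)(F)F)[S@@](C)=O` is a sulfoxide in which S3 carries a methyl group and O6. The C8-S3 bond joins this sulfur to a carbon that also bears an ethyl group, a trifluoroethyl group and C1. C1 is the methylene carbon of another ethyl group, and H1 is one of its two hydrogens. H1 passes from C1 to O6: H1-C1 breaks and H1-O6 forms. C8-S3 breaks as well, which parts the sulfur fragment from the carbon skeleton, and C1-C8 rises to a double bond while S3-O6 drops to a single bond. In the alkene `C/[CH:1]=[C:8](/CC)CC(F)(F)F`, C1 bears a methyl group and one hydrogen, while C8 bears the ethyl and trifluoroethyl groups; the double bond is drawn with the methyl group on C1 trans to the ethyl group on C8. The sulfur product `C[S:3][OH:6]` is methanesulfenic acid, in which S3 carries the methyl group and O6, and O6 carries the former H1. Every structure stays as optimised in the gas phase; a solvent model changes the energy alone; each barrier stands above the reactant at its lowest located minimum; barriers are told in electronic energy, at B3LYP-D3(BJ)/def2-SVP. This step's barrier is 21.5 kcal/mol in the gas phase and 22.6 kcal/mol in a conductor-like polarizable continuum model of toluene; the shift with the change of medium is +1.1 kcal/mol. With 106 steps of this class counted, the shifts centre on a median of +1.1 kcal/mol, with eight of ten inside +0.4 kcal/mol to +1.6 kcal/mol; this step belongs to those counted and lies within that span. With a further step of the class in view, the class's rule gives that step's barrier in the conductor-like model of toluene as the one in the gas phase plus 1.1 kcal/mol; the margin that goes with the estimate is 0.7 kcal/mol, the farthest that the span runs from its median; the margin is on the shift alone, not on how true the continuum model is; more than half of the median shift is margin here (0.7 kcal/mol of 1.1 kcal/mol): the direction carries to a further step, the size much less so. Put to this step, the rule gives 21.5 kcal/mol plus 1.1 kcal/mol, or 22.6 kcal/mol: to the tenth the barrier computed in the conductor-like model of toluene; without the 1.1 kcal/mol of the rule the gap is 1.1 kcal/mol. This step's gas-phase barrier is better taken from ωB97M-V/def2-TZVP, which on the same geometries gives 33.0 kcal/mol.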